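Start with what sits at the reacting atoms in `CC(=O)O[CH:4]=[CH2:6].O=[N+]([O-])c1cccc([C:2](=[O:5])[O:9][OH:7])c1>>CC(=O)O[C@H:4]1[CH2:6][O:7]1.O=[N+]([O-])c1cccc([C:2]([OH:5])=[O:9])c1`. The step drawn here, read from left to right, is an epoxidation of an alkene by a peracid (the Prilezhaev reaction).

In vinyl acetate, `[CH2:6]=[CH:4]OC(C)=O`, a double bond joins C4 and C6. C4 carries one hydrogen and the single-bonded oxygen of the acetate group. C6 is a plain methylene end, with two hydrogens and nothing else.

The peracid, `[O:5]=[C:2]([O:9][OH:7])c1cccc([N+](=O)[O-])c1`, holds its reacting atoms in a chain on a benzene ring. The ring bears C2, and a nitro group stands meta to it, with one ring carbon between the two substituents. C2 is double-bonded to O5 and single-bonded to O9. O9 is joined to O7, and O7 bears H7. The acetate group, the benzene ring and the nitro group are drawn unchanged on both sides of the arrow.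

Three bonds form and two break in this one step. O7 is the oxygen that crosses to the alkene: the O7-O9 bond breaks, and the C6-O7 and C4-O7 bonds form. The O7-H7 bond breaks as well, and H7 passes to O5, where the H7-O5 bond forms. C6-C4 drops to a single bond. O9-C2 rises to a double bond, and C2-O5 drops to a single bond.

The epoxide `CC(=O)O[C@H:4]1[CH2:6][O:7]1` has a new three-membered ring of C4, C6 and O7, with C4 still bearing its hydrogen and acetate oxygen. In the carboxylic acid `[O:9]=[C:2]([OH:5])c1cccc([N+](=O)[O-])c1`, O9 is now the carbonyl oxygen on C2, and O5 bears the former H7.

On geometries from B3LYP-D3(BJ)/def2-SVP throughout: electronic energies in the gas phase, with barriers from the separated molecules. +2.4 kcal/mol: by so much this step's barrier moves from B3LYP-D3(BJ)/def2-SVP, 9.0 kcal/mol, to B3LYP-D3(BJ)/def2-TZVP, 11.4 kcal/mol. The class's own record, 149 steps computed alike: a median move of +1.9 kcal/mol, eight of ten from +0.8 kcal/mol to +3.1 kcal/mol: this step lies inside that span. For a next step of this class computed alike: add the class's median to the barrier at B3LYP-D3(BJ)/def2-SVP and allow for 1.2 kcal/mol: so near the sum came to the barrier at B3LYP-D3(BJ)/def2-TZVP in eight of ten or more of these steps. For this step too the sum came within the allowance: 10.9 kcal/mol, 0.5 kcal/mol from its barrier at B3LYP-D3(BJ)/def2-TZVP.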